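`Cl[C:6][CH2:2]c1cccnc1`

Note to self, drawing first. At the reacting atoms: C6 bears a chlorine, C2 next to it bears a pyridine ring, and H2 is on C2. The step as drawn: `Cl[C:6][CH2:2]c1cccnc1>>Cl/[CH:6]=[CH:2]/c1cccnc1`. As drawn, from left to right, this step is a 1,2-shift of hydrogen in a singlet carbene. The left molecule is the carbene: C6 has two bonds, to the chlorine and to C2. C2 is a methylene carbon, with H2 and one further hydrogen, and the ring is joined to it through the carbon meta to the ring nitrogen. The right molecule is a vinyl chloride: C6 bears the chlorine and the former H2, C2 bears the ring and one hydrogen, and chlorine and ring stand trans as drawn. New on the product side is H2-C6; gone is H2-C2, as H2 passes from C2 to C6. C2-C6 rises to a double bond. Reaction energies are differences between the reactant and the product, each at its lowest located minimum; electronic energies in the gas phase are used throughout; the geometries come from B3LYP-D3(BJ)/def2-SVP and stay the same at both levels. From B3LYP-D3(BJ)/def2-SVP to B3LYP-D3(BJ)/def2-TZVP this step's reaction energy goes from -64.2 kcal/mol to -62.8 kcal/mol, a shift of +1.4 kcal/mol. Within the class, over 117 counted steps, shifts run from +0.7 kcal/mol to +2.2 kcal/mol in eight cases of ten, with a median of +1.5 kcal/mol; among those counted, this step lies inside that span. Given a further step of the class, the class's rule gives its reaction energy at B3LYP-D3(BJ)/def2-TZVP as the one at B3LYP-D3(BJ)/def2-SVP plus 1.5 kcal/mol; the margin is 0.8 kcal/mol (how far the span above reaches from its median); such a margin covers the move from one level to the other and says nothing of the error left at the second. For this step the rule yields -64.2 kcal/mol plus 1.5 kcal/mol, that is -62.7 kcal/mol; at B3LYP-D3(BJ)/def2-TZVP the calculation gives -62.8 kcal/mol, 0.1 kcal/mol away, inside the margin.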